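Take the drawing as it stands, and look at what sits on and next to the reacting atoms: `c1ccc(-[c:7]2o[cH:9][cH:3][cH:5]2)cc1.N#C[C:6]#[C:8]C#N>>N#C[C:6]1=[C:8](C#N)[C@H:9]2O[C@:7]1(c1ccccc1)[CH:5]=[CH:3]2`. As drawn, from left to right, this step is a Diels-Alder reaction with an alkyne as the dienophile.

What do you see on the left? A furan ring carrying a phenyl group, and an alkyne carrying a cyano group at each end. Which carbons of the furan react? The two that flank the ring oxygen, C7 and C9. C7 bears the phenyl group and C9 bears a hydrogen, so the two ends of the diene differ as drawn. Between them stand C5 and C3, each with one hydrogen. And the alkyne? Its carbons C6 and C8 each hold one cyano group.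

Which atom pairs with which? C7 pairs with C6, and C9 with C8, so two bonds form: C7-C6 and C9-C8. What happens inside the furan ring? C7-C5 drops to a single bond, C3-C9 drops to a single bond, and C5-C3 rises to a double bond. C6-C8, a triple bond in the alkyne, ends as a double bond.

What is new in the product? A six-membered carbon ring, spanned by the oxygen, which now bridges C7 and C9. C7 now bears the phenyl group, the oxygen, C5 and C6; C9 bears its hydrogen, the oxygen, C3 and C8.

On geometries from B3LYP-D3(BJ)/def2-SVP throughout: electronic energies in the gas phase, with barriers from the separated molecules. -9.8 kcal/mol: by so much this step's barrier moves from B3LYP/def2-SVP, 21.7 kcal/mol, to B3LYP-D3(BJ)/def2-SVP, 11.9 kcal/mol. Among the 78 steps of its class computed alike the median move is -8.5 kcal/mol; between -9.8 kcal/mol and -7.3 kcal/mol lie eight of ten: this step lies at the lower edge of that span. For a next step of this class computed alike, add the class's median to its barrier at B3LYP/def2-SVP and allow 1.3 kcal/mol either way for the barrier at B3LYP-D3(BJ)/def2-SVP: of the steps counted, eight of ten or more bear that out. Two distances for this step: 9.8 kcal/mol between its barriers at B3LYP/def2-SVP and at B3LYP-D3(BJ)/def2-SVP as they stand, 1.3 kcal/mol once the median is added (13.2 kcal/mol): the latter is within the allowance. None of the 78 steps counted is this step.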